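The groups on and next to the reacting atoms can be read straight off the drawing: `CC(=O)[N-:6]/[N+:2](C)=[N:9]/C.CO[C:7](C)=[CH2:8]>>CO[C@@:7]1(C)[N:6](C(C)=O)[N:2](C)[N:9](C)[CH2:8]1`.

The step drawn here, read from left to right, is a 1,3-dipolar cycloaddition of an azimine to an alkene.

Take the azimine, `CC(=O)[N-:6]/[N+:2](C)=[N:9]/C`. It is a chain of three nitrogens. The end atom N6 carries the formal negative charge and an acetyl group, so a carbonyl carbon stands right next to this reacting nitrogen. The middle atom N2 carries the formal positive charge and a methyl group. The other end atom, N9, carries a methyl group of its own and is drawn with a double bond to N2.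

The alkene, `CO[C:7](C)=[CH2:8]`, has two unlike ends. C7 carries a methoxy group and a methyl group, and C8 is a methylene end with two hydrogens.

Two new bonds join the ends of the nitrogen chain to the ends of the alkene. N9-C8 forms, linking the methyl-bearing end nitrogen to the methylene carbon. N6-C7 forms, linking the acetyl-bearing nitrogen to the carbon with the methoxy group. N9-N2 drops to a single bond, and C8-C7 drops to a single bond.

What is new in the product, `CO[C@@:7]1(C)[N:6](C(C)=O)[N:2](C)[N:9](C)[CH2:8]1`, is a saturated five-membered ring: three nitrogens in a row, closed by C7 and C8, with no formal charge left on any of them. C7 now bears four different substituents and is drawn as one configuration.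

On geometries from B3LYP-D3(BJ)/def2-SVP throughout: electronic energies in the gas phase, with barriers from the separated molecules.

From M06-2X/def2-TZVP to ωB97M-V/def2-TZVP this step's barrier goes from 14.9 kcal/mol to 14.4 kcal/mol: by -0.5 kcal/mol.

Among the 162 steps of its class computed alike the median move is -0.6 kcal/mol; between -1.4 kcal/mol and +0.2 kcal/mol lie eight of ten: this step lies inside that span.

The barrier at M06-2X/def2-TZVP with the class's median added came within 0.8 kcal/mol of the barrier at ωB97M-V/def2-TZVP in eight of ten or more of these steps: allow for as much on a next step of the class.

This step's own sum, 14.3 kcal/mol, misses its barrier at ωB97M-V/def2-TZVP by 0.1 kcal/mol: within the allowance; with nothing added the two barriers lie 0.5 kcal/mol apart; this step is one of the 162 steps counted.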